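Which bonds change in `C[C@:6]1(c2cccc(C#N)c2)[CH2:8][C:9](=O)[O:5]1>>C[C:6](c1cccc(C#N)c1)=[CH2:8].O=[C:9]=[O:5]`, and what sits at the reacting atoms?

The step drawn here, read from left to right, is a loss of carbon dioxide from a beta-lactone ([2+2] cycloreversion to an alkene). On the left, C6 carries a methyl group and a phenyl ring with a cyano group meta to the point of attachment; it bears no hydrogen and is drawn as a stereocentre. Next to it stands C8, a methylene carbon with two hydrogens, and next to that stands C9, a carbonyl carbon with its exocyclic oxygen. O5 is the ring oxygen, bonded to C9 and to C6, and these links close a four-membered ring of C6, C8, C9 and O5. Two bonds of that ring break: C8-C9 and C6-O5. C8-C6 rises to a double bond, in an alkene with C8 as its methylene end. In the alkene, C6 is no longer a stereocentre. O5-C9 rises to a double bond, and C9 with its two oxygens is the carbon dioxide. No formal charge appears on either side of the arrow.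

A solvent model enters by single points alone, on the geometries optimised in the gas phase; every barrier here is an electronic energy at B3LYP-D3(BJ)/def2-SVP; as its zero a barrier has the reactant at its lowest located minimum. For this step a barrier of 32.4 kcal/mol in the gas phase stands beside one of 26.6 kcal/mol in a conductor-like polarizable continuum model of acetonitrile, and the shift is -5.8 kcal/mol. Looking at all 172 counted steps of this class, this change of medium moves the barrier by -4.1 kcal/mol in the median; -6.8 kcal/mol to -0.6 kcal/mol covers eight of ten steps; this step, itself counted, lies within that span. With a further step of the class in view, take 4.1 kcal/mol off the value in the gas phase, and the result estimates that step's barrier in the conductor-like model of acetonitrile; the margin on that is 3.5 kcal/mol, the farthest that the span runs from its median; such a margin leaves the continuum model's own error aside; more than half of the median shift is margin here (3.5 kcal/mol of 4.1 kcal/mol): the direction carries to a further step, the size much less so. For the step at hand, 32.4 kcal/mol less 4.1 kcal/mol gives 28.3 kcal/mol; the calculation in the conductor-like model of acetonitrile gives 26.6 kcal/mol; the gap, 1.7 kcal/mol, lies inside the margin; the barrier in the gas phase, left as it is, lies 5.8 kcal/mol from the value computed in the conductor-like model of acetonitrile.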